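In `[CH:6]#[N+:4][CH2-:3].C[Si](C)(C)CC[C:8]#[CH:2]>>C[Si](C)(C)CC[C:8]1=[CH:2][CH:6]=[N:4][CH2:3]1`, the alkyne carbon C2 bears one hydrogen, and the alkyne carbon C8 bears a chain of two methylene groups ending in a trimethylsilyl group. The silicon stands three bonds from C8. In the other molecule, C6 bears one hydrogen and is triple-bonded to N4, which carries a formal positive charge. N4 is also bonded to the methylene carbon C3, which carries a formal negative charge. As drawn, from left to right, this step is a 1,3-dipolar cycloaddition of a nitrile ylide to an alkyne. The three-atom unit of C6, N4 and C3 is joined to the alkyne at both of its ends. C6-C2 forms at the hydrogen-bearing end of the alkyne, and C3-C8 forms at the end that bears the chain. The triple bond C2-C8 becomes a double bond, and the carbon-nitrogen triple bond becomes a double bond as well. The product `C[Si](C)(C)CC[C:8]1=[CH:2][CH:6]=[N:4][CH2:3]1` holds a new five-membered ring, in which the chain stands on a doubly bonded ring carbon, C3 is a ring methylene between N4 and C8, and both formal charges are gone. Both barriers are electronic energies in the gas phase, counted from the separated molecules, on geometries from B3LYP-D3(BJ)/def2-SVP. At B3LYP-D3(BJ)/def2-SVP this step's barrier is 8.0 kcal/mol, at ωB97M-V/def2-TZVP 10.3 kcal/mol: a move by +2.3 kcal/mol. That move has a median of +2.8 kcal/mol in its class (143 steps computed alike) and runs from +2.2 kcal/mol to +3.5 kcal/mol in eight of ten: this step lies inside that span. For a next step of this class computed alike, add the class's median to its barrier at B3LYP-D3(BJ)/def2-SVP and allow 0.7 kcal/mol either way for the barrier at ωB97M-V/def2-TZVP: of the steps counted, eight of ten or more bear that out. If nothing is added, this step's barrier at B3LYP-D3(BJ)/def2-SVP is 2.3 kcal/mol off the one at ωB97M-V/def2-TZVP; with the median added the sum reads 10.8 kcal/mol and misses by 0.5 kcal/mol: within the allowance. This step belongs to the 143 steps counted.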